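`C1CC1[CH2:7][CH2:9][O:2][CH:8]=[O:6]`

Six atoms form the ring in which the bonds change at the transition state: H7, C7, C9, O2, C8 and O6. Take nothing about that ring on trust; check it against the drawing. The step as drawn is `C1CC1[CH2:7][CH2:9][O:2][CH:8]=[O:6]>>[OH:6][CH:8]=[O:2].C1CC1[CH:7]=[CH2:9]`. The step drawn here, read from left to right, is an ester pyrolysis (syn elimination of an acid from a carboxylic or carbonic ester).

Go round the atoms on the left-hand side, in `[O:6]=[CH:8][O:2][CH2:9][CH2:7]C1CC1`. A three-membered carbon ring hangs on the chain there, and it stands intact in `[CH2:9]=[CH:7]C1CC1`. C7 carries H7 and that carbon ring. C7 is bonded to C9, C9 to O2, O2 to C8, and C8 to O6 through a double bond. H7 and O6 share no bond on this side, and that gap is what closes the ring of atoms. On the right-hand side, the former H7 sits on O6 in `[O:2]=[CH:8][OH:6]`. The drawing therefore demands one new bond, H7-O6, and two broken ones, H7-C7 and C9-O2. Also redrawn: C7-C9 rises to a double bond, O2-C8 rises to a double bond, and C8-O6 drops to a single bond. So O2 and O6 trade places: O2 starts as the oxygen linked to C9 and finishes doubly bonded to C8, while O6 starts doubly bonded to C8 and finishes bearing the former H7.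

A drawing carries bonds alone, and any number needs its terms stated. Energies are given in electronic energy at B3LYP-D3(BJ)/def2-SVP in the gas phase, unless something else is named, and a barrier is counted from the minimum at the reactant end of the path. The charges are IAO charges and the bond orders are of Wiberg's kind, in the IAO basis.

Now the path itself. Where does H7 stand between C7 and O6, and how long is C9-O2? In the calculation, at 28% of the stretch of the path in which the bonds change the electronic energy at B3LYP-D3(BJ)/def2-SVP in the gas phase is 34.7 kcal/mol above the minimum at the reactant end of the path, with H7-O6 at 1.68 Å (bond order 0.08), H7-C7 at 1.10 Å (0.81), C9-O2 at 1.81 Å (0.74).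

Where does the transition state lie? The transition state lies at 60% of the stretch of the path in which the bonds change.

How far have the bond changes come at that point? Judged by how far the bond changes have come at the transition state, 52% on average (under 40% early, over 60% late), the transition state is central; the per cent of the stretch says where it lies on the way, which is another measure.

And how high does the transition state stand? The calculation gives a barrier in electronic energy above the minimum at the reactant end of the path at B3LYP-D3(BJ)/def2-SVP in the gas phase that comes to 49.9 kcal/mol. Beside it stands a barrier in electronic energy above the minimum at the reactant end of the path at ωB97M-V/def2-TZVP//B3LYP-D3(BJ)/def2-SVP in the gas phase that comes to 54.1 kcal/mol.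

Along the path the bonds change in one stage.

What remains of C9-O2 and H7-C7 on the other side of the transition state, and how close is H7 to O6? On the computed path, at 75% of the stretch of the path in which the bonds change the electronic energy at B3LYP-D3(BJ)/def2-SVP in the gas phase is 40.6 kcal/mol above the minimum at the reactant end of the path, with H7-O6 at 1.02 Å (bond order 0.67), H7-C7 at 1.64 Å (0.14), C9-O2 at 2.07 Å (0.15). At 75% of that stretch the path is not yet at its end: the energy there lies 30.6 kcal/mol above the minimum at the product end of the path. The step as a whole carries a reaction energy of 10.0 kcal/mol in electronic energy between the minima at the two ends of the path at B3LYP-D3(BJ)/def2-SVP in the gas phase.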